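How high is the barrier of this step, and how far does that number differ from one level of theory to another?

Let us begin with the drawing: `CO[C:3](=[O:8])[N-:6][N+:7]#[C:2]C1OCCO1>>CO[c:3]1[o:8][c:2](C2OCCO2)[n:7][n:6]1`. On the left, C2 is triply bonded to N7, and C2 also carries a dioxolane ring through the carbon between that ring's two oxygens. N7 bears a formal positive charge and its neighbour N6 a formal negative charge. N6 is bonded to C3, and C3 carries O8 as a double-bonded oxygen together with a methoxy group. One bond forms as drawn, C2-O8, and it joins the two ends of the chain C2, N7, N6, C3, O8. The product on the right is a five-membered ring holding two nitrogens and one oxygen, with the methoxy group and the dioxolane ring as its two substituents.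

The step drawn here, read from left to right, is a ring closure of an N-acyl nitrile imine to a 1,3,4-oxadiazole. The ring closes through the carbonyl oxygen of the alkoxycarbonyl group on nitrogen, not through that group's alkoxy oxygen.

The saddle point and the minima on both sides were optimised at B3LYP-D3(BJ)/def2-SVP, and every other level here is a single point on those geometries. Three questions are open. How high is the barrier at the geometry's own level? What does each other level give for the same saddle point? And how far does each of those values stand from the first?

Here the level is B3LYP-D3(BJ)/def2-SVP in the gas phase, energies are told in electronic energy and a barrier is measured from the reactant at its lowest located minimum, save where something else is named. For this ring closure, the calculation finds a barrier that comes to 11.4 kcal/mol in electronic energy above the reactant at its lowest located minimum at B3LYP-D3(BJ)/def2-SVP in the gas phase. The first single point brings a barrier that comes to 11.9 kcal/mol in electronic energy above the reactant at its lowest located minimum at B3LYP/def2-SVP//B3LYP-D3(BJ)/def2-SVP in the gas phase. The next one has a barrier that comes to 10.8 kcal/mol in electronic energy above the reactant at its lowest located minimum at B3LYP-D3(BJ)/def2-TZVP//B3LYP-D3(BJ)/def2-SVP in the gas phase. Turning to another level, the saddle point shows a barrier that comes to 11.6 kcal/mol in electronic energy above the reactant at its lowest located minimum at M06-2X/6-31G(d)//B3LYP-D3(BJ)/def2-SVP in the gas phase. Then comes a barrier that comes to 11.3 kcal/mol in electronic energy above the reactant at its lowest located minimum at ωB97X-D/def2-SVP//B3LYP-D3(BJ)/def2-SVP in the gas phase. The series closes with a barrier that comes to 8.7 kcal/mol in electronic energy above the reactant at its lowest located minimum at ωB97M-V/def2-TZVP//B3LYP-D3(BJ)/def2-SVP in the gas phase.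

Now the reaction energies, taken in the same order of levels. The step from the left of the arrow to the right has a reaction energy that comes to -21.7 kcal/mol in electronic energy between the reactant and the product, each at its lowest located minimum at B3LYP-D3(BJ)/def2-SVP in the gas phase. Beside it stands a reaction energy that comes to -22.4 kcal/mol in electronic energy between the reactant and the product, each at its lowest located minimum at B3LYP/def2-SVP//B3LYP-D3(BJ)/def2-SVP in the gas phase. The calculation continues with a reaction energy that comes to -22.0 kcal/mol in electronic energy between the reactant and the product, each at its lowest located minimum at B3LYP-D3(BJ)/def2-TZVP//B3LYP-D3(BJ)/def2-SVP in the gas phase. Then there is a reaction energy that comes to -30.7 kcal/mol in electronic energy between the reactant and the product, each at its lowest located minimum at M06-2X/6-31G(d)//B3LYP-D3(BJ)/def2-SVP in the gas phase. After that comes a reaction energy that comes to -27.6 kcal/mol in electronic energy between the reactant and the product, each at its lowest located minimum at ωB97X-D/def2-SVP//B3LYP-D3(BJ)/def2-SVP in the gas phase. The series of product energies closes with a reaction energy that comes to -31.2 kcal/mol in electronic energy between the reactant and the product, each at its lowest located minimum at ωB97M-V/def2-TZVP//B3LYP-D3(BJ)/def2-SVP in the gas phase.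

That leaves the third question, the distance of each barrier from the geometry's own level. For the dispersion term, at B3LYP-D3(BJ)/def2-SVP, in electronic energy, the D3(BJ) dispersion term moves the barrier, counted from the reactant at its lowest located minimum, by 0.5 kcal/mol: the two values count as about the same. For the basis set, in electronic energy in the gas phase, the change from B3LYP-D3(BJ)/def2-SVP to B3LYP-D3(BJ)/def2-TZVP//B3LYP-D3(BJ)/def2-SVP moves the barrier, counted from the reactant at its lowest located minimum, by 0.6 kcal/mol: the two values count as about the same. Next, in electronic energy in the gas phase, the change from B3LYP-D3(BJ)/def2-SVP to M06-2X/6-31G(d)//B3LYP-D3(BJ)/def2-SVP moves the barrier, counted from the reactant at its lowest located minimum, by 0.2 kcal/mol: the two values count as about the same. Then, in electronic energy in the gas phase, the change from B3LYP-D3(BJ)/def2-SVP to ωB97X-D/def2-SVP//B3LYP-D3(BJ)/def2-SVP moves the barrier, counted from the reactant at its lowest located minimum, by 0.1 kcal/mol: the two values count as about the same. And finally, in electronic energy in the gas phase, the change from B3LYP-D3(BJ)/def2-SVP to ωB97M-V/def2-TZVP//B3LYP-D3(BJ)/def2-SVP lowers the barrier, counted from the reactant at its lowest located minimum, by 2.7 kcal/mol.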